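First look at `C/[N:9]=[CH:8]/[O:2][c:4]1cccc(C#N)c1>>C[N:9]([CH:8]=[O:2])[c:4]1cccc(C#N)c1`: the ring carrying the cyano group sits on O2 on the left and on N9 on the right.

The step drawn here, read from left to right, is a Chapman rearrangement.

Reading the drawing, C4-N9 forms and C4-O2 breaks, O2-C8 rises to a double bond and C8-N9 drops to a single bond. The methyl group stays on N9, and the cyano group stays on the ring, meta to C4.

The forecaster reasoned that the aryl ring would travel within one molecule, by a substitution at the ring carbon C4. The forecaster pictured the lone pair of N9 attacking C4, with C4-O2 stretching in the same motion. The forecaster expected C4 to be bound weakly to both heteroatoms at once. The forecaster reasoned that the step would need strong heating, since the lone pair would have to reach a carbon inside the ring. The forecaster argued that the cyano group would help only a little, by inductive pull from its meta place. It reasoned that the methyl group on N9 would make that nitrogen a slightly better nucleophile. The forecaster judged the barrier from that balance of difficulty and mild help. At the transition state C4 should lie roughly midway between N9 and O2. The forecaster reasoned that oxygen would hold on somewhat better, so C4-O2 should stay somewhat shorter than C4-N9. The forecaster concluded that bond making and breaking should be comparably advanced, with a central transition state.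

Now for the height of the climb. The level is PBE0-D3(BJ)/def2-TZVP//B3LYP-D3(BJ)/def2-SVP in the gas phase, the energies are given in electronic energy and a barrier is counted from the reactant at its lowest located minimum, unless something else is named. From end to end the step comes with a reaction energy of -21.0 kcal/mol between the reactant and the product, each at its lowest located minimum, in electronic energy at PBE0-D3(BJ)/def2-TZVP//B3LYP-D3(BJ)/def2-SVP in the gas phase. For the climb itself, keeping the structures of the saddle point and of the minima on both sides as B3LYP-D3(BJ)/def2-SVP gave them, the barrier in electronic energy above the reactant at its lowest located minimum in the gas phase is 44.0 kcal/mol at B3LYP-D3(BJ)/def2-SVP, 42.6 kcal/mol at PBE0-D3(BJ)/def2-SVP, 43.1 kcal/mol at ωB97X-D/6-311+G(d,p), 44.5 kcal/mol at ωB97X-D/def2-SVP and 41.2 kcal/mol at PBE0-D3(BJ)/def2-TZVP. The blind forecast of 39.0 kcal/mol for the barrier in electronic energy above the reactant at its lowest located minimum at PBE0-D3(BJ)/def2-TZVP//B3LYP-D3(BJ)/def2-SVP in the gas phase was 2.2 kcal/mol too low.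

Next, the geometry around the ring carbon. On the oxygen side the optimised structures show a C4-O2 distance of 1.38 Å at the reactant end of the path and a C4-O2 distance of 1.71 Å at the transition state. The forecast of 1.90 Å for C4-O2 was 0.19 Å too long. On the nitrogen side the path ends with a C4-N9 distance of 1.42 Å at the product end of the path, and the saddle point has a C4-N9 distance of 1.83 Å at the transition state. The forecast of 2.05 Å for C4-N9 was 0.22 Å too long.

How far have the bonds come by then? Charges are IAO charges and bond orders are Wiberg bond orders in the IAO basis, at B3LYP-D3(BJ)/def2-SVP. Around the ring carbon the saddle point has C4-N9 with a bond order of 0.51 at the transition state and C4-O2 with a bond order of 0.57. In the chain joining the two heteroatoms stand O2-C8 with a bond order of 1.30 and C8-N9 with a bond order of 1.60. C4-N9 has made 47% of its change in bond order, and C4-O2 has made 44% of its change in bond order.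

The motion across the saddle point has a single imaginary frequency of 619i cm-1. C4-N9 makes up 43% of the stretching of the two forming and breaking bonds in the imaginary mode, and C4-O2 makes up 57% of the stretching of the two forming and breaking bonds in the imaginary mode.

Beside the bonds stand the charges. The oxygen has O2 with a charge of -0.29 e at the reactant end of the path and O2 with a charge of -0.38 e at the transition state. The nitrogen has N9 with a charge of -0.32 e at the reactant end of the path and N9 with a charge of -0.22 e at the transition state. The ring carbon has C4 with a charge of 0.20 e at the reactant end of the path and C4 with a charge of 0.24 e at the transition state.

Last comes the overall shape of the step. Along the path the bonds change in one stage, and along the path C4-N9 and C4-O2 change together. The two forming and breaking bonds have made 46% of their change in bond order on average at the transition state, with a synchronicity of 0.96 at the transition state. The blind forecast that the transition state would be central holds: the transition state is central.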